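Which bonds have to be made and broken in `CC(=O)c1ccc([C@@H:5]2[CH:1]=[CH:4][CH2:2][S:6]2(=O)=O)cc1>>CC(=O)c1ccc(/[CH:5]=[CH:1]\[CH:4]=[CH2:2])cc1.O=[S:6]=O`, C5-S6 and C2-S6 included?

The step drawn here, read from left to right, is a cheletropic loss of sulfur dioxide from a 3-sulfolene to a diene.

C5-S6 and C2-S6 are the two bonds that break, and both of them are bonds to S6. No bond is drawn between two atoms that are unbonded on the left. Within the carbon chain, C5-C1 rises to a double bond, C4-C2 rises to a double bond, and C1-C4 drops to a single bond.

The left side is one molecule, built on a five-membered ring of four carbons and one sulfur. In that ring S6 is bonded to C5 and C2, C5 is bonded to C1, C1 is joined to C4 by the double bond, and C4 is bonded to C2. S6 carries two oxygens, each drawn with a double bond. C5 carries one hydrogen and a benzene ring with an acetyl group in the para position, and it is a stereocentre as drawn. C1 and C4 have one hydrogen each, and C2 has two.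

The right side is two separate molecules. One is sulfur dioxide, with S6 at its centre. The other is an open diene with the carbon sequence C5, C1, C4, C2. C2 is its methylene end, and the aryl ring stands on C5 at the other end. The stereocentre at C5 is gone, and the C5-C1 double bond is drawn cis, with the aryl ring and C4 on the same side.

The two levels differ in how the energy is computed, not in the structures: the geometries are those of B3LYP-D3(BJ)/def2-SVP; all energies are electronic energies in the gas phase; a reaction energy is the difference between the separate, relaxed molecules of the two sides.

For this step the calculation gives a reaction energy of -2.7 kcal/mol at B3LYP/def2-SVP and of 6.0 kcal/mol at B3LYP-D3(BJ)/def2-SVP: the reaction energy shifts by +8.7 kcal/mol; so the reaction energy changes sign with the level.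

For this class (493 counted steps), the same change of level shifts the reaction energy by +7.6 kcal/mol in the median, by +6.3 kcal/mol to +10.1 kcal/mol in eight of ten; among those counted, this step lies inside that span.

For a further step of this class, the estimate of the reaction energy at B3LYP-D3(BJ)/def2-SVP is the value at B3LYP/def2-SVP plus 7.6 kcal/mol, with a margin of 2.5 kcal/mol, that span's farthest reach from its median; that margin is on the change of level alone.

Applied to this step, the rule turns -2.7 kcal/mol into 4.9 kcal/mol (plus 7.6 kcal/mol); the calculation at B3LYP-D3(BJ)/def2-SVP has 6.0 kcal/mol; the difference, 1.1 kcal/mol, is inside the margin. B3LYP-D3(BJ)/def2-SVP puts this step's reaction energy too low: on the same geometries ωB97M-V/def2-TZVP gives +15.8 kcal/mol.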